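`CC[S:6]([CH2:9][CH3:5])=[N:3]S(=O)(=O)c1c(F)c(F)c(F)c(F)c1F`

Which bonds change in this step, and what stands on each side of it?

The bonds to look at are H5-N3, H5-C5 and C9-S6, and the labels of their non-hydrogen atoms stand in the reaction as drawn: `CC[S:6]([CH2:9][CH3:5])=[N:3]S(=O)(=O)c1c(F)c(F)c(F)c(F)c1F>>[CH2:5]=[CH2:9].CC[S:6][NH:3]S(=O)(=O)c1c(F)c(F)c(F)c(F)c1F`.

The step drawn here, read from left to right, is a syn elimination of a sulfilimine over five centres, the nitrogen taking the beta hydrogen, giving an alkene and a sulfenamide.

The left side holds one molecule, `CC[S:6]([CH2:9][CH3:5])=[N:3]S(=O)(=O)c1c(F)c(F)c(F)c(F)c1F`. Its sulfur, S6, carries two ethyl groups, and one of them is the group that reacts: C9 is its methylene carbon, bonded to S6, and C5 is its methyl carbon, which bears H5 and two further hydrogens. N3 is the nitrogen drawn double to S6, and it carries a sulfonyl group whose sulfur holds a pentafluorophenyl ring.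

The right side holds two molecules. One is ethene, `[CH2:5]=[CH2:9]`, built from C5 and C9 with their hydrogens. The other is the sulfenamide, `CCSNS(=O)(=O)c1c(F)c(F)c(F)c(F)c1F`.

On the product side H5-N3 is the new bond, and H5 stands on the nitrogen. H5-C5 is gone from the methyl end, and C9-S6 is gone from the sulfur. C5-C9, drawn single on the left, rises to a double bond in ethene. The sulfur-nitrogen bond is drawn double on the left and single on the right.

The level is B3LYP-D3(BJ)/def2-SVP in the gas phase, for geometries and harmonic frequencies too; the class is one in which one molecule becomes two; the two reaction energies told here are taken between the separate, relaxed molecules of the two sides, as the product side's energy less the reactant side's.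

The correction of this step is -3.0 kcal/mol: its reaction energy is 3.5 kcal/mol in electronic energy and 0.5 kcal/mol with zero-point energy.

Every vibration keeps some energy even at absolute zero, its zero-point energy, and the correction is the change of that energy; where one molecule splits, some of its vibrations turn into translation and rotation of the two parts, which takes from the product side's zero-point energy.

Class aside, over 8,900 computed steps in which one molecule becomes two, none larger than 27 non-hydrogen atoms, the median correction is -3.7 kcal/mol, four in five from -5.0 kcal/mol to -2.4 kcal/mol; where no class is known, the rule by the count of molecules serves: take 3.7 kcal/mol off the electronic reaction energy and keep a margin of 1.3 kcal/mol.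

In this class by itself 95 steps are counted: a median correction of -2.6 kcal/mol, with four in five from -3.0 kcal/mol to -2.3 kcal/mol; the step told here stands at the lower end of that range.

For a further step of the class: take 2.6 kcal/mol off its electronic reaction energy to obtain the one with zero-point energy; margin 0.4 kcal/mol, and at least four in five of the counted corrections lie that near the median; a margin here is on the correction alone, not on the reaction energy's own accuracy.

This step by the count of molecules: -0.2 kcal/mol, against 0.5 kcal/mol from the calculation, a gap of 0.7 kcal/mol, inside the count's margin of 1.3 kcal/mol.

The class's rule, worked likewise: 3.5 kcal/mol less 2.6 kcal/mol gives 0.9 kcal/mol, and that lies 0.4 kcal/mol from the computed 0.5 kcal/mol, inside the class's margin of 0.4 kcal/mol; of the two the class's rule lands nearer.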